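The bonds to be made and broken are named by the atom labels of the reaction as drawn: `[CH:4]#[N+:9][S-:8].CO/[CH:1]=[CH:5]/C=O>>CO[C@H:1]1[S:8][N:9]=[CH:4][C@@H:5]1C=O`. The step drawn here, read from left to right, is a 1,3-dipolar cycloaddition of a nitrile sulfide to an alkene. Two bonds form, C4-C5 and S8-C1, and no bond breaks outright. On the left stands the nitrile sulfide `[CH:4]#[N+:9][S-:8]`, a chain of C4, N9 and S8: C4 bears one hydrogen and a triple bond to N9, N9 bears the formal positive charge, and S8 bears the formal negative one. Its partner is the alkene `CO/[CH:1]=[CH:5]/C=O`, whose double bond C5-C1 has a methoxy group and a hydrogen on C1, and a formyl group and a hydrogen on C5. On the right stands `CO[C@H:1]1[S:8][N:9]=[CH:4][C@@H:5]1C=O`, a five-membered ring of three carbons, one nitrogen and one sulfur, with no formal charges. C5-C1 drops to a single bond, and C4-N9 is drawn double. The methoxy group stands on the carbon bonded to S8, the formyl group on the carbon bonded to C4. Both C1 and C5 are drawn as stereocentres. The energies are electronic, in the gas phase; only the level of the energy changes: the geometries are those of B3LYP-D3(BJ)/def2-SVP; reaction energies are differences between the separate, relaxed molecules of the two sides. At B3LYP/def2-SVP this step's reaction energy is -28.6 kcal/mol; at B3LYP-D3(BJ)/def2-SVP it is -35.4 kcal/mol: a shift of -6.8 kcal/mol. Within the class, over 792 counted steps, the shift has a median of -10.1 kcal/mol, eight of ten from -11.9 kcal/mol to -8.1 kcal/mol; this step, one of those counted, lies over that span. On a further step of the class, its reaction energy at B3LYP/def2-SVP less 10.1 kcal/mol stands for the one at B3LYP-D3(BJ)/def2-SVP; the margin is 2.0 kcal/mol, as far as that span reaches from the median; it is the shift's spread that the margin measures: how near either level comes to the true value is another matter. Worked on this step, -28.6 kcal/mol less 10.1 kcal/mol makes -38.7 kcal/mol; at B3LYP-D3(BJ)/def2-SVP the calculation gives -35.4 kcal/mol; 3.3 kcal/mol apart, outside the margin. This step's reaction energy is better taken from ωB97M-V/def2-TZVP, which on the same geometries gives -43.6 kcal/mol.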